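`C/[CH:5]=[CH:4]/[CH:3]=[CH:8]/C#N.N#C[C:1]#[CH:6]>>C[C@H:5]1[CH:4]=[CH:3][C@@H:8](C#N)[CH:6]=[C:1]1C#N`

`CO/[CH:8]=[CH:3]/[CH:4]=[CH:5]/C.N#C[C:1]#[CH:6]>>CO[C@@H:8]1[CH:3]=[CH:4][C@H:5](C)[C:1](C#N)=[CH:6]1`

As drawn, from left to right, either reaction is a Diels-Alder reaction with an alkyne as the dienophile.

One group is swapped between these two drawings: the cyano member carries a cyano group on C8 of its diene, and the methoxy member carries a methoxy group on that same carbon. The rest of the two drawings is identical. Each diene is an open chain of four carbons, C5, C4, C3 and C8, with double bonds at C5-C4 and C3-C8 and a methyl group on C5. The partner in each reaction is one small alkyne, with a triple bond between C1 and C6, a cyano group on C1 and a hydrogen on C6. Two bonds form, C5-C1 and C8-C6, and no bond breaks. C5-C4 and C3-C8 drop to single bonds, C4-C3 rises to a double bond, and C1-C6 drops to a double bond. The swapped group stands directly on a reacting atom: C8 gains its bond to C6. Each product is a six-membered ring of C5, C4, C3, C8, C6 and C1, with double bonds at C4-C3 and C1-C6 and a methyl group on C5. The cyano member's product has cyano groups on C8 and C1; the methoxy member's product has a methoxy group on C8 and a cyano group on C1.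

Gaps of 1.0 kcal/mol or less are left uncalled; the two barriers have one kind of zero: the separated molecules; every barrier below is computed at B3LYP-D3(BJ)/def2-SVP in the gas phase; one set of geometries, from B3LYP-D3(BJ)/def2-SVP, serves both kinds of energy, and the harmonic frequencies come from there too; a free energy here means 298.15 K and an ideal gas at 1 atm for every molecule; at the saddle point the two molecules move as one: of two molecules' translation and rotation only one molecule's is left, and the free energy counts that loss where the electronic energy does not.

The cyano member comes to a barrier of 14.1 kcal/mol in electronic energy, the methoxy member to one of 11.8 kcal/mol: the two lie 2.3 kcal/mol apart, and the methoxy member has the lower barrier.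

In free energy, the cyano member has a barrier of 26.7 kcal/mol and the methoxy member one of 24.4 kcal/mol, a gap of 2.3 kcal/mol with the methoxy member as the lower.

With the change of the kind of energy the cyano member's barrier moves by +12.6 kcal/mol and the methoxy member's by +12.6 kcal/mol: taken as the methoxy member's barrier less the cyano member's, the gap is -2.3 kcal/mol before the change and after, no move to the tenth.

With 67 pairs of 89 reactions of this class counted, a barrier's move has a median size of 12.2 kcal/mol, a gap's move one of 0.3 kcal/mol, and eight of ten gaps move by no more than 0.7 kcal/mol; where the gap is called in electronic energy, in 44 pairs, the order holds in free energy in 41, turns in none and is too close to call in 3; the count holds this pair too.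

With a further pair of the class in view, carry the gap over from electronic energy to free energy unchanged and allow 0.7 kcal/mol, which covers eight cases of ten; the barriers themselves move at least twice as far: 12.2 kcal/mol in the median against 0.3 kcal/mol; what is counted is how the change of the kind of energy carries through a pair, not the error of the harmonic treatment.

The gap of this pair moves by 0.0 kcal/mol, which lies within the 0.7 kcal/mol of eight in ten; the pair's order holds: the methoxy member has the lower barrier in electronic energy and in free energy.

How often such an estimate holds was counted on some computed cases of the class; for further cases it may hold less often.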